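`C[SiH2:7][CH2:5]/[CH:2]=[CH:4]/c1ccc(F)cc1>>C[SiH2:7][C@H:4](c1ccc(F)cc1)[CH:2]=[CH2:5]`

`C[SiH2:7][CH2:5]/[CH:2]=[CH:4]/C(F)F>>C[SiH2:7][C@@H:4](C(F)F)[CH:2]=[CH2:5]`

Read from left to right, both reactions drawn here are of one class: each is a 1,3-silyl shift of an allylsilane.

Same in both the 4-fluorophenyl member and the difluoromethyl member: a silicon atom, Si7, carrying a methyl group and two hydrogens, sits on the methylene carbon C5 of an allyl unit. C5 is bonded to C2, and C2 is joined to C4 by a double bond drawn trans. Silicon changes ends of this three-carbon chain: in both reactions Si7-C4 forms and Si7-C5 breaks, in the same step. C5-C2 rises to a double bond and C2-C4 drops to a single bond.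

The one group that differs stands on C4, directly on the atom that takes up silicon. The 4-fluorophenyl member has a benzene ring there, with fluorine para to the bond to C4. The difluoromethyl member has a single carbon there, bearing two fluorines and one hydrogen. The bonds inside either group stay as drawn.

Each product is again an allylsilane. C4 now holds hydrogen, the methylsilyl group, the changed group and a vinyl group built from C2 and C5, which makes it a stereocentre, and C5 is a terminal methylene end.

The level and the medium stay the same throughout: B3LYP-D3(BJ)/def2-SVP, in the gas phase; no structure is optimised anew for the other kind of energy: geometries and harmonic frequencies are those of B3LYP-D3(BJ)/def2-SVP; both members' barriers are counted from the reactant at its lowest located minimum; a gap is called only where it is larger than 1.0 kcal/mol; 298.15 K and 1 atm, ideal gas, are the conditions of the free energies.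

For the 4-fluorophenyl member the barrier in electronic energy is 47.9 kcal/mol, for the difluoromethyl member it is 50.8 kcal/mol, a gap of 2.9 kcal/mol with the 4-fluorophenyl member as the lower.

The 4-fluorophenyl member comes to a barrier of 48.2 kcal/mol in free energy, the difluoromethyl member to one of 50.6 kcal/mol; the 4-fluorophenyl member's is the lower by 2.4 kcal/mol.

With the change of the kind of energy the 4-fluorophenyl member's barrier moves by +0.3 kcal/mol and the difluoromethyl member's by -0.2 kcal/mol; the gap between the two, counted as the difluoromethyl member's barrier less the 4-fluorophenyl member's, changes from +2.9 kcal/mol to +2.4 kcal/mol, by 0.5 kcal/mol.

For the 245 pairs counted in this class, which 186 reactions make up, a single barrier moves by a median of 0.4 kcal/mol, the gap of a pair by a median of 0.3 kcal/mol, signs left aside; eight of ten gaps keep within 0.6 kcal/mol; of the 158 pairs whose gap is called in electronic energy, the order is kept in free energy by 145, turned round by none and too close to call for 13; the count holds this pair too.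

Should a further pair of this class come up, the gap in electronic energy carries over to free energy as it is, within 0.6 kcal/mol in eight cases of ten; a single barrier moves further, though by less than twice as much: 0.4 kcal/mol in the median against 0.3 kcal/mol; how true the harmonic treatment is lies outside these numbers.

This pair's gap moves by 0.5 kcal/mol, within the 0.6 kcal/mol that eight of ten keep; the order of the two holds, with the 4-fluorophenyl member the lower in electronic energy as in free energy.

How often such an estimate holds was counted on some computed cases of the class; for further cases it may hold less often.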